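Which bonds change in the step `F[B:8](F)[CH2:3]/[CH:6]=[CH:9]/c1ccccc1>>F[B:8](F)[C@H:9](c1ccccc1)[CH:6]=[CH2:3]`, what stands at the reacting atoms, and how large is the barrier of this step?

The step drawn here, read from left to right, is a 1,3-borotropic shift of an allylboron compound.

The bond to be made is B8-C9, and the bond to be broken is B8-C3. Both belong to the same boron atom, B8, which carries two fluorine atoms on each side of the arrow; its bonds to fluorine stand outside the changes. One molecule stands on each side of the arrow, and the two are isomers.

In the reactant, B8 is bonded to C3, a methylene carbon. C3 is joined by a single bond to C6, which carries one hydrogen, and C6 is joined by a double bond to C9. C9 carries one hydrogen and a phenyl ring. The three carbons C3, C6 and C9 make up the allyl unit, with boron attached at its C3 end and the phenyl ring at its C9 end. The reactant has no stereocentre.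

Besides the exchange at boron, the two links of the carbon chain change their order: C3-C6 rises to a double bond, and C6-C9 drops to a single bond. Both links stay in place as bonds of the chain, so the three carbons remain connected in the same sequence. Each hydrogen stays on its carbon, and the six-membered phenyl ring stays on C9 with its own bonds unchanged.

New in the product are the B8-C9 bond and the C3-C6 double bond: C9 now bears boron, hydrogen, the phenyl ring and C6, and is drawn as a stereocentre of one configuration, while C3 is a terminal methylene carbon bonded to C6 alone.

Both barriers count from the reactant at its lowest located minimum, at B3LYP-D3(BJ)/def2-SVP, with geometries and harmonic frequencies of that level, as an ideal gas at 298.15 K and 1 atm; in this class one molecule passes through the saddle point.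

The Gibbs free energy of activation is the electronic barrier plus the changes in zero-point energy and thermal enthalpy, plus the entropy term, which is minus the temperature times the change in entropy.

32.8 kcal/mol in electronic energy, 34.9 kcal/mol in free energy: a correction of +2.1 kcal/mol.

By itself the entropy term is +3.4 kcal/mol: on one molecule's way to the saddle point, translation and nearly all rotation stay as they were.

Over 131 counted reactions of the class: a median of +2.8 kcal/mol, +1.4 kcal/mol to +4.1 kcal/mol for four in five; here it lies inside that range.

For a further reaction of the class: its electronic barrier plus 2.8 kcal/mol, margin 1.4 kcal/mol: enough in at least four of five counted reactions.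

Here: 35.6 kcal/mol by the sum, 34.9 kcal/mol by the calculation: 0.7 kcal/mol apart, inside the margin.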